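We begin at the reactant end, with the two reactants on the board and each bond still as drawn on the left. We write the whole step out at once: `CC(=O)[CH:4]=[N+:9]=[N-:7].CO[C:2]#[CH:5]>>CO[C:2]1=[CH:5][N:7]=[N:9][C@@H:4]1C(C)=O`. The step drawn here, read from left to right, is a 1,3-dipolar cycloaddition of a diazo compound to an alkyne.

Let us read the left side unhurriedly. In the diazo compound, C4 carries one hydrogen and the acetyl group, and it is double-bonded to N9. N9 is double-bonded in turn to the terminal N7. N9 bears the formal positive charge and N7 the formal negative one. In the alkyne, C2 carries the methoxy group and is triple-bonded to C5, and C5 carries one hydrogen.

Now we turn to the right side. We trace the ring with a finger: C4 to C2, C2 to C5, C5 to N7, N7 to N9, and N9 back to C4. That makes a five-membered ring, and the formal charges are gone. Two bonds form, C4-C2 and N7-C5. C4-N9 drops to a single bond. C2-C5 is drawn triple on the left and double on the right. N9 and N7 are joined by a double bond on both sides of the arrow. C2 keeps its methoxy group, C4 keeps its acetyl group, and C4 is now a stereocentre.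

Several things are open for us: a place on the path, a height, and how far the new bonds have come. We fix two conventions ahead of any number. For the whole discussion, energies are given in electronic energy at B3LYP-D3(BJ)/def2-SVP in the gas phase and a barrier is counted from the complex of the two partners, unless something else is named. We also agree that bond orders are Wiberg bond orders in the IAO basis.

Where does the transition state lie? The transition state lies at 32% of the stretch of the path in which the bonds change. How high is the barrier? The calculation gives a 22.8 kcal/mol barrier at B3LYP-D3(BJ)/def2-SVP in the gas phase, in electronic energy, above the complex of the two partners. Beside it stands a 24.8 kcal/mol barrier at ωB97M-V/def2-TZVP//B3LYP-D3(BJ)/def2-SVP in the gas phase, in electronic energy, above the complex of the two partners. How far have the bond changes come at the transition state? Judged by how far the bond changes have come at the transition state, 27% on average (under 40% early, over 60% late), the transition state is early; the per cent of the stretch says where it lies on the way, which is another measure. Along the path the bonds change in one stage.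

On the board we now mark C4 and C2, then N7 and C5, the atoms of the two new bonds. At 32% of the stretch of the path in which the bonds change, the electronic energy at B3LYP-D3(BJ)/def2-SVP in the gas phase is 22.8 kcal/mol above the complex of the two partners, with C4-C2 at 2.20 Å (bond order 0.30), N7-C5 at 2.29 Å (0.27). What do C4-C2 and N7-C5 look like on the other side of the barrier? At 98% of that stretch the energy is -33.6 kcal/mol, with C4-C2 at 1.54 Å (bond order 0.96), N7-C5 at 1.56 Å (1.02). The point at 98% of that stretch is not the path's end: its energy stands 10.3 kcal/mol above the minimum at the product end of the path. The step as drawn carries a -43.9 kcal/mol reaction energy at B3LYP-D3(BJ)/def2-SVP in the gas phase, in electronic energy, between the minima at the two ends of the path.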